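`CC[C:9](/[CH:8]=[CH:6]\C)=[O:2].C1[CH:5]=[CH:4]1`

C6-C5 and O2-C4 are the bonds to make in `CC[C:9](/[CH:8]=[CH:6]\C)=[O:2].C1[CH:5]=[CH:4]1>>CC[C:9]1=[CH:8][C@@H:6](C)[C@H:5]2C[C@H:4]2[O:2]1`, and nothing is drawn as breaking outright. The step drawn here, read from left to right, is a hetero-Diels-Alder reaction of a heterodiene with an alkene.

Reading the left side: O2 is double-bonded to C9, which carries the ethyl group. C9 is joined to C8, and C8 is double-bonded to C6, which carries the methyl group. The partner `[CH:4]1=[CH:5]C1` is a three-membered ring with its double bond between C5 and C4 and a methylene group as the third corner. In the same step, C6-C8 drops to a single bond, C9-O2 drops to a single bond, C5-C4 drops to a single bond, and C8-C9 rises to a double bond. The product `CC[C:9]1=[CH:8][C@@H:6](C)[C@H:5]2C[C@H:4]2[O:2]1` has a new ring of six atoms, O2, C9, C8, C6, C5 and C4, with the three-membered ring still attached at C5 and C4.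

The saddle point for this step is exo, with the reacting atoms in a ring of six atoms. It and the minima on both sides were optimised at B3LYP-D3(BJ)/def2-SVP, and every other level here is a single point on those geometries. How high is the barrier, how much energy does the whole step release, and how far do these numbers differ from level to level?

The setting, unless another is named: electronic energy, B3LYP-D3(BJ)/def2-SVP, the gas phase, with a barrier measured from the separated molecules. The calculation gives a barrier that comes to 15.9 kcal/mol in electronic energy above the separated molecules at B3LYP-D3(BJ)/def2-SVP in the gas phase. For the whole step, it has a reaction energy of -53.5 kcal/mol in electronic energy between the separate, relaxed molecules of the two sides at B3LYP-D3(BJ)/def2-SVP in the gas phase.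

Now the single points, one functional after another. This single point yields a barrier that comes to 19.4 kcal/mol in electronic energy above the separated molecules at M06-2X/6-31G(d)//B3LYP-D3(BJ)/def2-SVP in the gas phase. The overall step comes out with a reaction energy of -58.0 kcal/mol in electronic energy between the separate, relaxed molecules of the two sides at M06-2X/6-31G(d)//B3LYP-D3(BJ)/def2-SVP in the gas phase. With B3LYP-D3(BJ)/def2-SVP as the reference, M06-2X/6-31G(d)//B3LYP-D3(BJ)/def2-SVP gives a barrier, counted from the separated molecules, that is 3.5 kcal/mol higher, in electronic energy in the gas phase.

Then the basis set changes and the functional stays the same. Here the step has a barrier that comes to 22.0 kcal/mol in electronic energy above the separated molecules at M06-2X/def2-TZVP//B3LYP-D3(BJ)/def2-SVP in the gas phase. Its overall energy is a reaction energy of -53.5 kcal/mol in electronic energy between the separate, relaxed molecules of the two sides at M06-2X/def2-TZVP//B3LYP-D3(BJ)/def2-SVP in the gas phase. With B3LYP-D3(BJ)/def2-SVP as the reference, M06-2X/def2-TZVP//B3LYP-D3(BJ)/def2-SVP gives a barrier, counted from the separated molecules, that is 6.1 kcal/mol higher, in electronic energy in the gas phase.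

A different functional comes next, on that same basis set. This single point yields a barrier that comes to 17.0 kcal/mol in electronic energy above the separated molecules at PBE0-D3(BJ)/def2-TZVP//B3LYP-D3(BJ)/def2-SVP in the gas phase. For the whole step, there is a reaction energy of -58.0 kcal/mol in electronic energy between the separate, relaxed molecules of the two sides at PBE0-D3(BJ)/def2-TZVP//B3LYP-D3(BJ)/def2-SVP in the gas phase. With B3LYP-D3(BJ)/def2-SVP as the reference, PBE0-D3(BJ)/def2-TZVP//B3LYP-D3(BJ)/def2-SVP gives a barrier, counted from the separated molecules, that is 1.1 kcal/mol higher, in electronic energy in the gas phase.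

Last comes one further functional, on the basis set that the geometries were optimised with. The step has a barrier that comes to 20.6 kcal/mol in electronic energy above the separated molecules at ωB97X-D/def2-SVP//B3LYP-D3(BJ)/def2-SVP in the gas phase. Its overall energy is a reaction energy of -59.1 kcal/mol in electronic energy between the separate, relaxed molecules of the two sides at ωB97X-D/def2-SVP//B3LYP-D3(BJ)/def2-SVP in the gas phase. With B3LYP-D3(BJ)/def2-SVP as the reference, ωB97X-D/def2-SVP//B3LYP-D3(BJ)/def2-SVP gives a barrier, counted from the separated molecules, that is 4.7 kcal/mol higher, in electronic energy in the gas phase.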